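On the board we draw `O[CH:3]=[O:8].[H]/N=[C:9](/C)[NH2:13]>>[H]/N=[C:9](/C)[O:8][CH:3](O)[NH2:13]` as the first reaction and `C[C:7](=[O:2])[CH:4](C)[N:10](C)O.[OH2:12]>>C[C:7]([OH:2])([N:10](C)O)[CH:4](C)[OH:12]` as the second reaction. When formic acid meets acetamidine in the first reaction, and water meets a ketone with a hydroxylamine nitrogen on its neighbouring carbon in the second reaction, which of the two has the higher barrier, in electronic energy and in free energy, and by how much?

We begin with the left-hand side of the first reaction. The molecule `O[CH:3]=[O:8]` is formic acid: C3 carries one hydrogen, a hydroxyl group and the carbonyl oxygen O8. Its partner `[H]/N=[C:9](/C)[NH2:13]` is acetamidine: C9 carries a methyl group, an imine nitrogen with its hydrogen, and the amino nitrogen N13. Now we read across the arrow. N13 leaves C9 and lands on C3, taking both of its hydrogens along. So N13-C3 forms and C9-N13 breaks. The carbonyl oxygen reaches over to the other carbon: C9-O8 forms, and C3-O8 drops to a single bond. Walking round the changing bonds we meet C3, O8, C9 and N13, and at the transition state these reacting atoms form a ring of four atoms. What stands at the end is `[H]/N=[C:9](/C)[O:8][CH:3](O)[NH2:13]`. O8 now bridges C3 and C9. C3 carries its hydrogen, its hydroxyl group, the amino group and O8, all by single bonds, and the drawing has no carbonyl group left. C9 keeps its methyl group and its imine nitrogen. Every hydrogen in this drawing stays on the atom where it started.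

Now the second reaction. Its organic partner, `C[C:7](=[O:2])[CH:4](C)[N:10](C)O`, is a ketone. C7 carries a methyl group, the carbonyl oxygen O2 and the neighbouring carbon C4. C4 carries a hydrogen, a methyl group and N10, and N10 in turn carries a methyl group and a hydroxyl group. The other partner is water, `[OH2:12]`, with its oxygen O12 and the hydrogen H12 that takes part. Across the arrow N10 shifts from C4 to C7: C4-N10 breaks and C7-N10 forms. O12 takes the place that N10 has left, and C4-O12 forms. H12 moves from the water oxygen to the carbonyl oxygen: O12-H12 breaks and O2-H12 forms. C7-O2 drops to a single bond. At the transition state C7, O2, H12, O12, C4 and N10 form a ring of six atoms. The end of the arrow is `C[C:7]([OH:2])([N:10](C)O)[CH:4](C)[OH:12]`. C7 now carries a hydroxyl group, N10, its methyl group and C4. C4 carries a hydroxyl group, its hydrogen and its methyl group. The carbon skeleton stays intact, and the hydroxyl group on N10 stays as drawn at the start.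

Side by side, the drawings share a few things. In each, a carbon-oxygen double bond ends as a single bond, and a nitrogen moves from one carbon to another. In each, the product holds a carbon that bears both oxygen and nitrogen. They part ways in many other places. In the first reaction two bonds form and one breaks; in the second reaction three form and two break. The nitrogen of the first reaction moves between carbons of different partners, and the nitrogen of the second reaction moves between neighbouring carbons of one partner. The carbonyl group belongs to an acid in the first reaction and to a ketone in the second reaction.

Looking across the two drawings for where the bonds to hydrogen sit, we note that in the second reaction a hydrogen is among the atoms whose bonds form or break, in the first reaction none is; both start from two molecules and end as one; the two are paired because their electronic barriers lie within 5.0 kcal/mol, their heavy atoms within three, they share no molecule and are not of one class.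

Each barrier is counted from the separated molecules; all stand at ωB97M-V/def2-TZVP on geometries from B3LYP-D3(BJ)/def2-SVP in the gas phase. Zero-point and thermal terms come from a frequency calculation at B3LYP-D3(BJ)/def2-SVP, at 298.15 K. For the first reaction, in kcal/mol: 50.5 in electronic energy, 51.7 with zero-point energy, 50.7 as an enthalpy, 64.2 as a free energy (harmonic, 1 atm), 62.4 as a free energy (low modes after Grimme, 1 M). From electronic energy to free energy, the second reaction's barrier in kcal/mol reads 47.8 (electronic energy), 49.0 (zero-point energy added), 47.4 (enthalpy), 59.4 (free energy, harmonic, 1 atm), 57.3 (free energy, low modes after Grimme, 1 M). Moving the standard state from 1 atm to 1 M lowers both free-energy barriers by 1.9 kcal/mol at 298.15 K (RT ln 24.46): in each reaction two molecules become one saddle point. The low modes' treatment after Grimme moves the first reaction's barrier by about 0.0 and the second's by about -0.2 kcal/mol in the last step, apart from the standard state.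

The first reaction's barrier is the higher in both: by 2.7 kcal/mol in electronic energy and by 5.1 kcal/mol in free energy (low modes after Grimme, 1 M), a gap wider by 2.4 kcal/mol. Step by step, the first reaction's barrier less the second's changes by 0.0 with zero-point energy, by +0.6 on the way to enthalpy, by +1.5 on the way to free energy and by +0.3 kcal/mol in the last step; a plus raises the first reaction's barrier against the second's. The largest of the four parts is that of the step to free energy; among pairs of this kind (a hydrogen at the changing bonds in one reaction alone; both from two molecules to one) chosen as this one is, computed alike, in which one step leads at all, it is that step in 42 of every 100. Going from enthalpy to free energy (harmonic, 1 atm) moves the first reaction's barrier by +13.5 and the second reaction's by +12.0 kcal/mol: the first reaction's step is the higher by 1.5 kcal/mol. The first reaction's step from enthalpy to free energy (harmonic, 1 atm), +13.5 kcal/mol, by its parts: +10.6 from translation, +5.3 from rotation, -2.4 kcal/mol from vibrations. The second reaction: translation +10.2, rotation +2.9, vibrations -1.1 kcal/mol: together the step of +12.0 kcal/mol from enthalpy to free energy (harmonic, 1 atm). The gap between the two steps comes from the motion of whole molecules (translation and rotation), 2.8 kcal/mol; 1.3 kcal/mol of it is taken back by the vibrations; in 82 of 100 pairs of this kind in which this step leads the larger of the two differences comes from the motion of whole molecules. In 67 of 100 pairs of this kind the zero-point step is the lower where a hydrogen is among the atoms whose bonds form or break; in this pair the two zero-point steps are about the same; here every pair of the kind is counted, whichever step leads, and only the two zero-point steps are compared.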